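Which of the two new ring bonds starts to change first? That is what I want to know before I trust this ring closure, so I start with the drawing: `C1CC1[C:8]#[N+:4][O-:7].C/[N:6]=[CH:2]/CC(F)(F)F>>C[N:6]1[C:8](C2CC2)=[N:4][O:7][C@@H:2]1CC(F)(F)F`.

The step drawn here, read from left to right, is a 1,3-dipolar cycloaddition of a nitrile oxide to an imine.

Partner A is `[O-:7][N+:4]#[C:8]C1CC1`, which bears N4, O7 and C8, and partner B is `C/[N:6]=[CH:2]/CC(F)(F)F`, which bears C2 and N6. In partner A, C8 carries a three-membered carbon ring and is drawn with a triple bond to N4, and N4 is bonded to O7. In partner B, N6 carries a methyl group and is drawn with a double bond to C2. C2 carries one hydrogen and a methylene group, and that methylene carries a trifluoromethyl group. Two bonds form, C8-N6 and O7-C2, so a ring of five atoms closes: N6, C8, N4, O7 and C2. On the right, C8-N4 is drawn as a double bond, and N6-C2 drops to a single bond. The three-membered ring and the methyl group come through untouched as drawn.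

That leaves several open questions. Which filled orbital meets which empty one across the closest gap? Do the bonds change in one go, or in separate stages? How far has each new bond come at the saddle point? What does the climb cost, and where does the step end?

Start with the orbitals. Of the two possible pairings, the gap from the HOMO of partner A to the LUMO of partner B at B3LYP-D3(BJ)/def2-SVP, 6.1 eV, is smaller than the gap from the HOMO of partner B to the LUMO of partner A at B3LYP-D3(BJ)/def2-SVP, 7.6 eV.

Now the path itself. Along the path the bonds change in one stage. As for the sequence, along the path C8-N6 changes before O7-C2.

What does the ring look like at the top of the climb? The optimised saddle point has C8-N6 at 2.03 Å and O7-C2 at 2.35 Å at the transition state. Those two new bonds end up as C8-N6 measuring 1.39 Å at the product end of the path and O7-C2 measuring 1.43 Å.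

To put a figure on progress, a convention is needed: the bond orders are of Wiberg's kind, in the IAO basis and the charges are IAO charges, at B3LYP-D3(BJ)/def2-SVP. How far have the new bonds come by then? C8-N6 has made 30% of its change in bond order at the transition state, and O7-C2 has made 20% of its change in bond order. What of the bonds the partners bring with them? Here the calculation has a C8-N4 bond order of 2.08, an N6-C2 bond order of 1.69 and an O7-N4 bond order of 1.35. And where does that place the top of the climb between the two ends? The saddle point is early.

Next, the energy. Unless I name another, this is the setting: the setting, unless another is named: electronic energy, ωB97M-V/def2-TZVP//B3LYP-D3(BJ)/def2-SVP, the gas phase, with a barrier measured from the separated molecules. How high is the climb? The calculation comes out with a barrier that comes to 9.6 kcal/mol above the separated molecules, in electronic energy at ωB97M-V/def2-TZVP//B3LYP-D3(BJ)/def2-SVP in the gas phase.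

What does it cost to bend each partner into shape, and how much comes back once they interact? At the smaller basis set, the 20.2 kcal/mol of electronic energy to distort partner A, the 4.4 kcal/mol of electronic energy to distort partner B and the electronic interaction energy of -19.2 kcal/mol between them add up to the barrier of 5.4 kcal/mol in electronic energy above the separated molecules at B3LYP-D3(BJ)/def2-SVP in the gas phase.

Where does the step end? The five-membered ring lies at a -46.5 kcal/mol reaction energy between the separate, relaxed molecules of the two sides, in electronic energy at ωB97M-V/def2-TZVP//B3LYP-D3(BJ)/def2-SVP in the gas phase.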